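How high is the barrier for `Cl[c:1]1nc[cH:2][n:5][n:9]1.C1COC(C[C:6]#[CH:3])O1>>Cl[c:1]1nc[cH:2][cH:3][c:6]1CC1OCCO1.[N:5]#[N:9]`, and how much does that number depend on the level of theory?

Start with the bonds. Two have to form, C1-C6 and C2-C3, and two have to break, C1-N9 and N5-C2. Now look at where those atoms sit. In the six-membered ring of `Cl[c:1]1nc[cH:2][n:5][n:9]1`, C1 carries the chlorine, and the chain C1, N9, N5, C2 runs through the two neighbouring nitrogens. C3 and C6 are the alkyne carbons of `[CH:3]#[C:6]CC1OCCO1`: C3 carries the hydrogen and C6 carries the side chain. Once C1 and C2 are joined to C6 and C3, a new six-membered ring stands in `Clc1ncccc1CC1OCCO1`, and N5 and N9 leave as `N#N`.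

The step drawn here, read from left to right, is a Diels-Alder reaction of a triazine or pyridazine with an alkyne in which dinitrogen leaves in the same kinetic step. From the saddle point the path followed at this level leads down to the aromatic ring and dinitrogen and passes the bicyclic adduct's geometry without stopping at a minimum.

The saddle point and the minima on both sides were optimised at B3LYP-D3(BJ)/def2-SVP, and each other level below is a single point on those structures. That leaves two open questions. How high is the saddle point, and how far does its number differ from one level to another?

To fix the terms, here the level is B3LYP-D3(BJ)/def2-SVP in the gas phase, energies are told in electronic energy and a barrier is measured from the separated molecules, save where something else is named. The calculation finds a 19.3 kcal/mol barrier in electronic energy above the separated molecules at B3LYP-D3(BJ)/def2-SVP in the gas phase.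

Now the other levels, one at a time. One single point yields a 22.9 kcal/mol barrier in electronic energy above the separated molecules at B3LYP-D3(BJ)/def2-TZVP//B3LYP-D3(BJ)/def2-SVP in the gas phase. A second comes out with a 21.8 kcal/mol barrier in electronic energy above the separated molecules at M06-2X/6-311+G(d,p)//B3LYP-D3(BJ)/def2-SVP in the gas phase. From a third we get a 24.3 kcal/mol barrier in electronic energy above the separated molecules at M06-2X/def2-TZVP//B3LYP-D3(BJ)/def2-SVP in the gas phase. A fourth shows a 19.2 kcal/mol barrier in electronic energy above the separated molecules at PBE0-D3(BJ)/def2-TZVP//B3LYP-D3(BJ)/def2-SVP in the gas phase. The fifth has a 24.5 kcal/mol barrier in electronic energy above the separated molecules at ωB97X-D/6-311+G(d,p)//B3LYP-D3(BJ)/def2-SVP in the gas phase.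

Now the reaction energies, in the same order of levels, beginning with the level of the geometry. How much energy separates the two sides of the drawn equation? The calculation arrives at a reaction energy of -104.2 kcal/mol in electronic energy between the separate, relaxed molecules of the two sides at B3LYP-D3(BJ)/def2-SVP in the gas phase. The single points then give a reaction energy of -101.8 kcal/mol in electronic energy between the separate, relaxed molecules of the two sides at B3LYP-D3(BJ)/def2-TZVP//B3LYP-D3(BJ)/def2-SVP in the gas phase. Beside it stands a reaction energy of -104.7 kcal/mol in electronic energy between the separate, relaxed molecules of the two sides at M06-2X/6-311+G(d,p)//B3LYP-D3(BJ)/def2-SVP in the gas phase. Then comes a reaction energy of -103.3 kcal/mol in electronic energy between the separate, relaxed molecules of the two sides at M06-2X/def2-TZVP//B3LYP-D3(BJ)/def2-SVP in the gas phase. The computed value is next a reaction energy of -102.4 kcal/mol in electronic energy between the separate, relaxed molecules of the two sides at PBE0-D3(BJ)/def2-TZVP//B3LYP-D3(BJ)/def2-SVP in the gas phase. The series closes with a reaction energy of -104.4 kcal/mol in electronic energy between the separate, relaxed molecules of the two sides at ωB97X-D/6-311+G(d,p)//B3LYP-D3(BJ)/def2-SVP in the gas phase.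

Back to the barrier. How large is each shift against the level at which the structures were optimised? Take the levels in the order used above. To open the series, in electronic energy in the gas phase, the change from B3LYP-D3(BJ)/def2-SVP to B3LYP-D3(BJ)/def2-TZVP//B3LYP-D3(BJ)/def2-SVP raises the barrier, counted from the separated molecules, by 3.6 kcal/mol. For the second level, in electronic energy in the gas phase, the change from B3LYP-D3(BJ)/def2-SVP to M06-2X/6-311+G(d,p)//B3LYP-D3(BJ)/def2-SVP raises the barrier, counted from the separated molecules, by 2.5 kcal/mol. For the third, in electronic energy in the gas phase, the change from B3LYP-D3(BJ)/def2-SVP to M06-2X/def2-TZVP//B3LYP-D3(BJ)/def2-SVP raises the barrier, counted from the separated molecules, by 5.0 kcal/mol. For the fourth, in electronic energy in the gas phase, the change from B3LYP-D3(BJ)/def2-SVP to PBE0-D3(BJ)/def2-TZVP//B3LYP-D3(BJ)/def2-SVP moves the barrier, counted from the separated molecules, by 0.1 kcal/mol: the two values count as about the same. Finally, in electronic energy in the gas phase, the change from B3LYP-D3(BJ)/def2-SVP to ωB97X-D/6-311+G(d,p)//B3LYP-D3(BJ)/def2-SVP raises the barrier, counted from the separated molecules, by 5.2 kcal/mol.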